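In the step `COC[N:9]=[N+:1]=[N-:7].c1coc(C[C:4]#[CH:6])n1>>COC[n:9]1[n:1][n:7][c:4](Cc2ncco2)[cH:6]1`, the azide nitrogen N9 carries a methoxymethyl group, joined to N9 through its methylene carbon, and the ether oxygen of that group stands two bonds from N9. N1 is the central azide nitrogen with the formal positive charge, and N7 is the other terminal nitrogen with the formal negative charge. On the alkyne side, C6 is the terminal carbon and bears one hydrogen, while C4 bears a methylene group that links it to the carbon between the oxygen and the nitrogen of an oxazole ring. The ether oxygen and the oxazole ring carry no labels, and none of their bonds changes in the drawing. The step drawn here, read from left to right, is a 1,3-dipolar cycloaddition of an azide to an alkyne.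

As drawn, two bonds form: N9-C6 and N7-C4. The drawing pairs the substituted azide nitrogen N9 with the hydrogen-bearing carbon C6, and the terminal nitrogen N7 with the substituted alkyne carbon C4. The product `COC[n:9]1[cH:6][c:4](Cc2ncco2)[n:7][n:1]1` holds a five-membered ring of three nitrogens and two carbons. In that ring the methoxymethyl group stays on N9, the methylene group with its oxazole stays on C4, and the hydrogen stays on C6. The links N1-N7 and C6-C4 of the two reactants lie inside the new ring.

Here the level is B3LYP-D3(BJ)/def2-SVP in the gas phase, energies are told in electronic energy and a barrier is measured from the complex of the two partners, save where something else is named. By bond order is meant the Wiberg bond order in the IAO basis, by charge the IAO charge. The atom pairs to watch along the path are N9 with C6 and N7 with C4. The point at 3% of the stretch of the path in which the bonds change has an electronic energy at B3LYP-D3(BJ)/def2-SVP in the gas phase of 12.5 kcal/mol above the complex of the two partners, with 2.44 Å for N9-C6 (bond order 0.08), 2.52 Å for N7-C4 (0.07). Where does the transition state lie? The transition state lies at 30% of the stretch of the path in which the bonds change. The climb to this saddle point comes out as a 17.9 kcal/mol barrier in electronic energy above the complex of the two partners at B3LYP-D3(BJ)/def2-SVP in the gas phase. Beside it stands a 22.2 kcal/mol barrier in electronic energy above the complex of the two partners at ωB97M-V/def2-TZVP//B3LYP-D3(BJ)/def2-SVP in the gas phase. How far have the bond changes come there? Judged by how far the bond changes have come at the transition state, 22% on average (under 40% early, over 60% late), the transition state is early; the per cent of the stretch says where it lies on the way, which is another measure. Which of the two new bonds has come further at that saddle point? At the transition state, N9-C6 and N7-C4 are about equally far along. Do N9-C6 and N7-C4 change together or one after the other? Along the path N9-C6 and N7-C4 change together. In the calculation, N9-C6 has made half of its change by 55% of the stretch of the path in which the bonds change, and N7-C4 has made half of its change by 55% of that stretch. The path runs in one stage.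

Attention returns to the new bonds N9-C6 and N7-C4, which link the two partners at both ends. The point at 51% of the stretch of the path in which the bonds change has an electronic energy at B3LYP-D3(BJ)/def2-SVP in the gas phase of 11.2 kcal/mol above the complex of the two partners, with 1.97 Å for N9-C6 (bond order 0.56), 1.95 Å for N7-C4 (0.59). The point at 51% of that stretch is not the path's end: its energy stands 82.5 kcal/mol above the minimum at the product end of the path. The calculation gives a -71.3 kcal/mol reaction energy in electronic energy between the minima at the two ends of the path at B3LYP-D3(BJ)/def2-SVP in the gas phase.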